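The forecaster pictured a cycloreversion on seeing the structures: the bridge of two nitrogens would leave as dinitrogen. What can be read from `C[C@H]1[C@H:9]2[CH:6]=[N:7][C@:5](C)([N:3]=[N:2]2)[C@@H]1C(F)(F)F` before anything is computed? N3 is bonded to C5 and N2 to C9, and the two nitrogens are joined by a double bond. C5 carries a methyl group and is bonded to N7. Two bonds must break, C5-N3 and N2-C9. C5-N7 rises to a double bond, C6-N7 drops to a single bond, C9-C6 rises to a double bond, and N3-N2 rises to a triple bond. The ring left behind in `CC1=NC=C[C@H](C)[C@H]1C(F)(F)F` has six members.

Are the two breaking bonds equivalent? The forecaster reasoned that they would stretch unevenly. It argued that the methyl group and the lone pair of N7 could support positive character on C5, though it was probably mistaken about the lone pair, which is poorly aligned with the breaking C5-N3 bond. It expected C5-N3 to be the longer of the two at the transition state. The forecaster mistakenly judged that the trifluoromethyl group would disfavour charge build-up at C9, when that group in fact lies nearer to C5, and on that premise it expected N2-C9 to stay shorter. Neither bond should reach complete rupture at that point. The forecaster reasoned that the release of a very stable small molecule would make the step strongly exothermic, and it expected a transition state that resembled the reactant. It assumed that the developing conjugation would make the extrusion facile, and it guessed a value for the barrier.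

What has to be fixed before any energy can be weighed? Its terms: barriers are counted from the minimum at the reactant end of the path; unless something else is named they are given in electronic energy, in the gas phase, at B3LYP-D3(BJ)/def2-TZVP//B3LYP-D3(BJ)/def2-SVP. How much energy does the whole step involve? The calculation reports a -37.6 kcal/mol reaction energy in electronic energy between the minima at the two ends of the path at B3LYP-D3(BJ)/def2-TZVP//B3LYP-D3(BJ)/def2-SVP in the gas phase. How high is the barrier, and how much does it vary with the method? On the geometries optimised at B3LYP-D3(BJ)/def2-SVP, the saddle point's and those of the minima on both sides, the barrier in electronic energy above the minimum at the reactant end of the path in the gas phase comes to 7.1 kcal/mol at B3LYP-D3(BJ)/def2-SVP, 6.6 kcal/mol at B3LYP/6-31G(d), 9.4 kcal/mol at M06-2X/6-311+G(d,p), 10.8 kcal/mol at ωB97M-V/def2-TZVP and 6.0 kcal/mol at B3LYP-D3(BJ)/def2-TZVP. The blind forecast of 14.0 kcal/mol for the barrier in electronic energy above the minimum at the reactant end of the path at B3LYP-D3(BJ)/def2-TZVP//B3LYP-D3(BJ)/def2-SVP in the gas phase came out 8.0 kcal/mol too high.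

What does a continuum medium do to that barrier? Going from the gas phase to a conductor-like polarizable continuum model of toluene at B3LYP-D3(BJ)/def2-SVP, in electronic energy, raises the barrier, counted from the reactant at its lowest located minimum, by 1.1 kcal/mol. Next, going from the gas phase to a conductor-like polarizable continuum model of acetonitrile at B3LYP-D3(BJ)/def2-SVP, in electronic energy, raises the barrier, counted from the reactant at its lowest located minimum, by 2.0 kcal/mol.

Is the saddle point a true one? The optimised structure has a single imaginary frequency of 496i cm-1. What of the geometry along the first breaking bond? The reactant end has a C5-N3 distance of 1.52 Å at the reactant end of the path, and the saddle point has a C5-N3 distance of 1.83 Å at the transition state. The forecast of 2.10 Å for C5-N3 came out 0.27 Å too long. The second breaking bond needs the same two numbers. Its start is an N2-C9 distance of 1.51 Å at the reactant end of the path, and the saddle point has an N2-C9 distance of 1.82 Å at the transition state. The forecast of 1.95 Å for N2-C9 came out 0.13 Å too long, which counts as a hit.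

Distances alone leave open how much bonding remains, and that needs a definition. Here charges are IAO charges and bond orders are Wiberg bond orders in the IAO basis, at B3LYP-D3(BJ)/def2-SVP. The breaking bonds carry a C5-N3 bond order of 0.56 at the transition state and an N2-C9 bond order of 0.58. What of the departing nitrogens? The saddle point has an N3-N2 bond order of 2.34. Around the ring the structure has a C5-N7 bond order of 1.25, a C9-C6 bond order of 1.24 and a C6-N7 bond order of 1.58.

How do the two breaking bonds compare on the path? C5-N3 and N2-C9 are about equally far along at the transition state, and along the path C5-N3 and N2-C9 change together. Which of them carries the motion across the saddle point? C5-N3 makes up 47% of the stretching of the two breaking bonds in the imaginary mode, and N2-C9 makes up 53% of the stretching of the two breaking bonds in the imaginary mode. How many stages does the change take? Along the path the bonds change in one stage. How much of the change is done at the saddle point? C5-N3 has covered 39% of the way to its product bond order at the transition state, and N2-C9 has covered 38% of the way to its product bond order. The two breaking bonds have made 39% of their change in bond order on average. One question remains, the place of the saddle point on the path: the blind forecast that the transition state would be early holds: the transition state is early.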